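Start with what is drawn. The ketene `C[CH:1]=[C:4]=O` has a methyl group and one hydrogen on C1, and C1 is double-bonded to C4, which carries the ketene oxygen. The aldehyde `CC(C)(C)C[CH:5]=[O:2]` has C5 double-bonded to O2, and C5 carries one hydrogen and a neopentyl group: a methylene with a tert-butyl end. So the branching carbon stands one atom away from C5.

Two new bonds are needed: C1-C5 forms between the two carbons, and C4-O2 forms between the ketene carbon and the aldehyde oxygen. C1-C4 drops to a single bond, and so does C5-O2. The product is a four-membered lactone ring of three carbons and one oxygen.

Both paths make these same bonds, and each goes by the name of its ring: `C[CH:1]=[C:4]=O.CC(C)(C)C[CH:5]=[O:2]>>CC(C)(C)C[C@H:5]1[C@@H:1](C)[C:4](=O)[O:2]1` for the cis lactone path and `C[CH:1]=[C:4]=O.CC(C)(C)C[CH:5]=[O:2]>>CC(C)(C)C[C@H:5]1[C@H:1](C)[C:4](=O)[O:2]1` for the trans lactone path. In the cis lactone `C[C@H:1]1[C:4](=O)[O:2][C@H:5]1CC(C)(C)C` the methyl group on C1 and the neopentyl group on C5 stand on the same side of the ring. In the trans lactone `C[C@@H]1C(=O)O[C@H]1CC(C)(C)C` they stand on opposite sides.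

The forecaster reasoned that the neopentyl group would act as a flexible primary substituent, with its branch point one atom removed from C5. It thought that this group could swing its tert-butyl end aside during the approach. The forecaster judged that the methyl group on the ketene would be small. The forecaster expected that the aldehyde would come in roughly perpendicular to the ketene, with its substituent over the ketene's carbon-carbon framework on the way to the cis ring. It reasoned that this orientation should gain from the electron-rich region there, and that the ketene's methyl group would be bent out of the way. The trans ring would avoid the eventual eclipsing of the two groups, but the forecaster argued that this repulsion would still be weak at the transition state, because the new C1-C5 bond would be long there. The forecaster expected that the cis lactone path would have the lower barrier, with the neopentyl group folding back to stay clear of the methyl group. It guessed a size for that advantage as well.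

What follows is electronic energy at ωB97M-V/def2-TZVP on geometries from B3LYP-D3(BJ)/def2-SVP in the gas phase wherever nothing else is named, with each barrier counted from the separated molecules. The blind forecast that the cis lactone path would have the lower barrier does not hold: the barrier in electronic energy above the separated molecules at ωB97M-V/def2-TZVP//B3LYP-D3(BJ)/def2-SVP in the gas phase on the cis lactone path, 23.2 kcal/mol, is higher than that on the trans lactone path, 22.1 kcal/mol. On the size of the gap, the blind forecast of 1.5 kcal/mol for the gap by which the cis lactone path would lie below the other, both barriers taken in electronic energy above the separated molecules at ωB97M-V/def2-TZVP//B3LYP-D3(BJ)/def2-SVP in the gas phase, came out 2.6 kcal/mol too large.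

The barrier in electronic energy above the separated molecules at ωB97M-V/def2-TZVP//B3LYP-D3(BJ)/def2-SVP in the gas phase of the cis lactone path lies 1.1 kcal/mol above that of the trans lactone path. The trans lactone path is favoured over the cis lactone path, of the paths computed. The rings themselves come next: the reaction energy in electronic energy between the separate, relaxed molecules of the two sides at ωB97M-V/def2-TZVP//B3LYP-D3(BJ)/def2-SVP in the gas phase on the trans lactone path, -35.2 kcal/mol, and that on the cis lactone path, -34.4 kcal/mol, are about the same.

How far have the bonds come at the two transition states? By bond order is meant the Wiberg bond order in the IAO basis, at B3LYP-D3(BJ)/def2-SVP. The two paths are about the same in the mean share of their change in bond order that the two forming bonds have made and the share of its change in bond order that C1-C5 has made, all at the transition state. The bond to look at is C4-O2, which joins the ketene carbon to the aldehyde oxygen. For this bond, the share of its change in bond order that C4-O2 has made at the transition state of the cis lactone path, 42%, is smaller than that at the transition state of the trans lactone path, 52%. The second contrast between the two saddle points lies in their synchronicity: the synchronicity at the transition state of the trans lactone path, 0.73, is smaller than that at the transition state of the cis lactone path, 0.83.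

A further pair of barriers comes from the method behind the geometries: the barrier in electronic energy above the separated molecules at B3LYP-D3(BJ)/def2-SVP in the gas phase on the cis lactone path, 18.9 kcal/mol, is higher than that on the trans lactone path, 17.3 kcal/mol.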